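`CC[n:5]1[n:6][c:1](-c2cccc(Cl)c2)[o:4][c:3]1=O`

C1-O4 and N5-C3 are the bonds at issue in `CC[n:5]1[n:6][c:1](-c2cccc(Cl)c2)[o:4][c:3]1=O>>CC[N-:5][N+:6]#[C:1]c1cccc(Cl)c1.O=[C:3]=[O:4]`. The reactant is a single neutral molecule built on a five-membered ring that holds two nitrogens, two carbons and one oxygen. Going round that ring, N5 is bonded to N6, N6 to C1, C1 to O4, O4 to C3, and C3 back to N5. C3 carries a carbonyl oxygen outside the ring, which gives it three oxygen or nitrogen neighbours in all: O4, N5 and the carbonyl oxygen. An ethyl group sits on N5. C1 bears a phenyl ring with a chlorine at the meta position. N6 carries no substituent, and the ring atoms carry no hydrogen. The reaction takes this one molecule to two products, and the drawing has no bond that forms between separate atoms. C1-O4 breaks and N5-C3 breaks, which cuts the ring at two places and releases C3 with its two oxygens as carbon dioxide, where C3-O4 rises to a double bond. The remaining fragment is an open chain in which C1 and N6 are joined by a triple bond. In that chain N6 now bears a positive formal charge and N5 a negative one.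

The numbers of 47 reactions of our own computing, each, as drawn, a loss of carbon dioxide from a 1,3,4-oxadiazol-2(3H)-one to a nitrile imine, stand together on a card (a summary in numbers, counted over reactions of one class) of this reaction's class; all of them start from a 3-methyl-1,3,4-oxadiazol-2-one with an aryl or hetaryl group at position 5, a 3-ethyl-1,3,4-oxadiazol-2-one with an aryl or hetaryl group at position 5, or a 5-methyl-1,3,4-oxadiazol-2-one with an aryl or hetaryl group on nitrogen 3. A barrier counts from the minimum at the reactant end of the path; all energies are electronic, at ωB97M-V/def2-TZVP//B3LYP-D3(BJ)/def2-SVP in the gas phase. On the card the middle eight tenths of the barriers run from 58.5 kcal/mol to 62.3 kcal/mol, around a median of 60.2 kcal/mol. As an estimate for a member left out, the median of the others has a mean absolute error of 1.3 kcal/mol; for 79% of the members it lies within two kcal/mol. The card's estimate for this reaction, made without it, comes to 60.1 kcal/mol. Computed for this reaction itself, the barrier is 61.3 kcal/mol. That lies inside the span of the card's middle eight tenths. At 1.2 kcal/mol too low, the estimate's miss is about as large as the card's mean error of 1.3 kcal/mol. At the saddle point, in eight of ten of the card's reactions C1-O4 measures between 2.28 Å and 2.48 Å; the card's estimate is 2.46 Å, the calculated length 2.47 Å; in eight of ten of the card's reactions N5-C3 measures between 1.66 Å and 1.77 Å; the card's estimate is 1.68 Å, the calculated length 1.66 Å.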